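The question is which bonds are made and which are broken in the step `C[S@:3](=[O:9])[CH2:5][CH2:2]C(=O)c1ccccc1>>C[S:3][OH:9].O=C(c1ccccc1)[CH:2]=[CH2:5]`.

The step drawn here, read from left to right, is a sulfoxide syn elimination.

One bond has to be made, H2-O9, and two have to be broken, H2-C2 and C5-S3; C2-C5 rises to a double bond in the same step.

The reactant, `C[S@:3](=[O:9])[CH2:5][CH2:2]C(=O)c1ccccc1`, is one open-chain molecule that holds a ketone and a sulfoxide. Its sulfur, S3, is drawn as a stereocentre and carries three groups: a methyl group, O9 on a drawn double bond, and the methylene carbon C5. C5 carries two hydrogens and is joined to C2. C2 is the second methylene carbon of the chain. H2 is one of its two hydrogens, and its remaining bond goes to the benzoyl group, whose carbonyl carbon is joined to an unsubstituted six-membered phenyl ring. O9 carries no hydrogen in the reactant and is bonded to S3 alone. Read along the drawn bonds, the reacting atoms run H2, C2, C5, S3, O9, and the new bond H2-O9 joins the two ends of that run.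

The right side of the arrow holds two molecules. The first, `C[S:3][OH:9]`, is new by the H2-O9 bond: S3 now bears the methyl group and a single bond to O9, and O9 bears the former H2. The second, `[CH2:5]=[CH:2]C(=O)c1ccccc1`, is new by the double bond C2-C5: C2 now bears one hydrogen and the benzoyl group, and C5 is a terminal methylene carbon. The methyl group and the benzoyl group are drawn unchanged on both sides.

Counted from the reactant at its lowest located minimum; in this class one molecule passes through the saddle point; all at B3LYP-D3(BJ)/def2-SVP, geometries and harmonic frequencies too, as an ideal gas at 298.15 K and 1 atm. Added here are the changes in zero-point energy and thermal enthalpy and the entropy term, which is minus the temperature times the change in entropy. 15.5 kcal/mol in electronic energy, 13.3 kcal/mol in free energy: a correction of -2.2 kcal/mol. 66 reactions counted for the class: a median correction of -4.0 kcal/mol, four in five between -4.8 kcal/mol and -3.1 kcal/mol; here it lies over that range. Among these reactions a correction of -4.0 kcal/mol brought the electronic barrier to the one in free energy, within a margin of 0.9 kcal/mol, in at least four cases in five. For this reaction the median correction gives 11.5 kcal/mol, the computed barrier 13.3 kcal/mol: a gap of 1.8 kcal/mol, outside the margin. A basis as small as def2-SVP describes oxidised sulfur poorly. With the geometries unchanged, a better level, ωB97M-V/def2-TZVP, gives this step an electronic barrier of 24.7 kcal/mol.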